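`CO[C@H:2]1[CH:4]=[C:1](C2CC2)[C:7]1=O>>CO/[CH:2]=[CH:4]\[C:1](C1CC1)=[C:7]=O`

`CO[C@H:2]1[CH:4]=[C:1](C=O)[C:7]1=O>>CO/[CH:2]=[CH:4]\[C:1](C=O)=[C:7]=O`

The two reactions drawn here belong to one class: read from left to right, each is an electrocyclic ring opening of a cyclobutenone to a vinylketene.

The cyclopropyl member and the formyl member share one skeleton: a cyclobutenone, its four-membered ring made of C1, C4, C2 and C7. C7 is the ketone carbon, C1 and C4 carry the ring double bond, and C2 is a stereocentre that bears a methoxy group and a hydrogen. One bond breaks in both reactions, C7-C2, and the ring opens; no new bond joins atoms that were apart. In the same step C1-C4 drops to a single bond, C4-C2 rises to a double bond, and C7-C1 rises to a double bond. The one group that differs stands on C1. In the cyclopropyl member it is a three-membered carbocycle joined through one of its carbons; in the formyl member it is an aldehyde group joined through its carbonyl carbon. C1 keeps this group and loses no bond outright, and it is directly bonded to C7, one end of the bond that breaks. Each product is an open-chain vinylketene: C7 is now the central ketene carbon, doubly bonded to C1 and to its oxygen, and the methoxy group stays on C2, at the end of the vinyl unit.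

At 1.0 kcal/mol or less a gap counts as too close to call; no structure is optimised anew for either level: the geometries are those of B3LYP-D3(BJ)/def2-SVP; every barrier below is an electronic energy in the gas phase; the two barriers have the same kind of zero: the reactant at its lowest located minimum. At B3LYP-D3(BJ)/def2-SVP the calculation gives 32.9 kcal/mol for the cyclopropyl member and 28.5 kcal/mol for the formyl member; the gap is 4.4 kcal/mol, and the lower barrier is the formyl member's. At ωB97M-V/def2-TZVP the barrier is 38.2 kcal/mol for the cyclopropyl member and 33.3 kcal/mol for the formyl member; the gap is 4.9 kcal/mol, and the lower barrier is the formyl member's. With the change of level the cyclopropyl member's barrier moves by +5.3 kcal/mol and the formyl member's by +4.8 kcal/mol; the gap, the formyl member's barrier less the cyclopropyl member's, goes from -4.4 kcal/mol to -4.9 kcal/mol: a move of 0.5 kcal/mol. Over 350 counted pairs, made of 307 reactions of this class, 3.1 kcal/mol is the median size of a barrier's move and 0.5 kcal/mol that of a gap's; eight of ten gaps move by 0.9 kcal/mol or less; the order that is called at B3LYP-D3(BJ)/def2-SVP, in 237 pairs, stands at ωB97M-V/def2-TZVP in 192, is turned round in none and is too close to call in 45; the count takes in this pair too. When a further pair of the class is taken up, what the gap is at B3LYP-D3(BJ)/def2-SVP serves as the estimate at ωB97M-V/def2-TZVP, and eight of ten stay within 0.9 kcal/mol of that; a barrier by itself moves by 3.1 kcal/mol in the median, at least twice as far as a gap (0.5 kcal/mol); how true either level is lies outside these numbers. The gap of this pair moves by 0.5 kcal/mol, which lies within the 0.9 kcal/mol that covers eight cases of ten; the formyl member has the lower barrier at B3LYP-D3(BJ)/def2-SVP and at ωB97M-V/def2-TZVP alike: the order holds.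

How often such an estimate holds was counted on some computed cases of the class; for further cases it may hold less often.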